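Read off the drawing `CO[C:7]1=[CH:10][CH2:11][CH2:6][CH:8]=[C:4]1C.Cl[C:3]#[CH:12]>>CO[c:7]1[cH:10][cH:11][cH:6][cH:8][c:4]1C.Cl[CH:3]=[CH2:12]`, a methoxy group sits on C7 and a methyl group on C4 of the ring, and a chlorine sits on C3 of the alkyne.

As drawn, from left to right, this step is a transfer of two hydrogens from a cyclohexadiene to an alkyne, drawn as one step.

The ring of `CO[C:7]1=[CH:10][CH2:11][CH2:6][CH:8]=[C:4]1C` has six carbons. Its double bonds lie between C7 and C10 and between C4 and C8, and C7 and C4 are direct neighbours. Across the ring stand two methylene groups, C11 and C6, bonded to each other; C11 is attached to C10, and C6 to C8. H11 is one of the two hydrogens on C11, and H6 is one of the two on C6. The partner, `[CH:12]#[C:3]Cl`, has a triple bond between C3, which bears the chlorine, and C12, which bears one hydrogen. Two bonds break, H11-C11 and C6-H6, and two form, H11-C12 and H6-C3: H11 goes to the carbon that already bears a hydrogen, and H6 goes to the carbon that bears the chlorine. C12-C3 drops to a double bond, which gives `[CH2:12]=[CH:3]Cl`, where C3 bears chlorine and the former H6 and C12 bears two hydrogens. The new ring in `CO[c:7]1[cH:10][cH:11][cH:6][cH:8][c:4]1C` is a benzene ring: C11-C6, C11-C10, C6-C8 and C7-C4 gain double-bond character, C8-C4 and C7-C10 are now bonds of that benzene ring, and C11 and C6 each bear one hydrogen.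

B3LYP-D3(BJ)/def2-SVP for energies, geometries and harmonic frequencies alike, ideal gases at 298.15 K and 1 atm each; in this class two molecules meet at the saddle point, and barriers count from the separated molecules. Zero-point energy, thermal enthalpy and entropy all change on the way up; the first two changes, and minus the temperature times the third, make the electronic barrier a free energy of activation. For this step the calculation gives 22.2 kcal/mol in electronic energy and 29.7 kcal/mol in free energy: its correction is +7.5 kcal/mol. Taken alone the entropy term amounts to +10.9 kcal/mol; joining two freely moving molecules into one unit at the saddle point trades translation and rotation for vibration. 46 steps of the class are counted: their median correction is +7.6 kcal/mol, and four of five run from +7.1 kcal/mol to +9.1 kcal/mol; this step's correction lies inside that range. The electronic barrier of a further step, raised by 7.6 kcal/mol, estimates the barrier in free energy; the margin, 1.5 kcal/mol, was enough for at least four in five counted steps. Here: 29.8 kcal/mol by the sum, 29.7 kcal/mol by the calculation: 0.1 kcal/mol apart, inside the margin. This step's electronic barrier is better taken from ωB97M-V/def2-TZVP, which on the same geometries gives 33.1 kcal/mol.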